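Groups at the reacting atoms, straight off the drawing of this step: `[H]/N=[C:8](/[N:7]=[C:1](\C)N)[NH:9]C>>C[C:1](N)([N:7]=[C:8]=N)[NH:9]C`. The steps classed with this one are steps that start from one molecule, taken from a public data set and computed anew; they share one pattern of bonds with it: a carbon-nitrogen bond forms, a carbon-nitrogen bond breaks, a carbon-nitrogen single bond becomes a double bond and a carbon-nitrogen double bond becomes a single bond. For the class it counts which bonds change and which of them share an atom, nothing else in the molecule; no member has more than 10 non-hydrogen atoms. The reactant is a neutral open chain built around C1, N7 and C8. C1 bears a methyl group and an amino group and has a double bond to N7. N7 is a bare link: its two bonds go to C1 and C8, with a single bond to C8. C8 bears two further nitrogens. One is a terminal nitrogen with one hydrogen, double-bonded to C8. The other is N9, the nitrogen of a methylamino group, which carries a methyl group and one hydrogen. Note for later: the methylamino group changes carbon in this step. N9-C8 breaks and N9-C1 forms. C1-N7 drops to a single bond, and C8-N7 rises to a double bond. At the saddle point, N9, C1, N7 and C8 make up a ring of four atoms. New in the product: C1 holds four single bonds, to the methyl group, the amino group, N7 and N9, and C8 has two double bonds, one to N7 and one to the terminal nitrogen. On geometries from B3LYP-D3(BJ)/def2-SVP throughout: electronic energies in the gas phase, with barriers from the minimum at the reactant end of the path. From B3LYP-D3(BJ)/def2-SVP to ωB97M-V/def2-TZVP this step's barrier goes from 49.7 kcal/mol to 46.3 kcal/mol: by -3.4 kcal/mol. The 116 steps of its class computed alike show -1.3 kcal/mol in the median for that change, eight of ten between -3.4 kcal/mol and +0.4 kcal/mol: this step lies at the lower edge of that span. Here the allowance outweighs the class's median move, -1.3 kcal/mol; take the barrier at B3LYP-D3(BJ)/def2-SVP of a next step computed alike and add the median of its class; the barrier at ωB97M-V/def2-TZVP should lie within 2.1 kcal/mol of that: in the class itself that held for eight of ten or more of the steps. Left as it stands, this step's 49.7 kcal/mol at B3LYP-D3(BJ)/def2-SVP lies 3.4 kcal/mol from its barrier at ωB97M-V/def2-TZVP; the class's median added gives a sum of 48.4 kcal/mol, 2.1 kcal/mol away: within the allowance. This step is one of the 116 steps counted.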